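Which bonds have to be made in `O=[C:1]=[C:8](Cl)Cl.CC(C)(C(=O)C(F)(F)F)[C:2]#[CH:7]>>CC(C)(C(=O)C(F)(F)F)[C:2]1=[CH:7][C:1](=O)[C:8]1(Cl)Cl`, and what do two kinds of calculation give for the barrier of this step?

The bonds to be made are C8-C2 and C1-C7, both between carbon atoms of the two molecules. As drawn, from left to right, this step is a [2+2] cycloaddition of a ketene with an alkyne to a cyclobutenone.

Start with the ketene, `O=[C:1]=[C:8](Cl)Cl`. Its backbone is three atoms long: an oxygen doubly bonded to C1, and C1 doubly bonded to C8. C1 has just those two neighbours, and C8 carries two chlorine atoms. The alkyne, `[CH:7]#[C:2]C(C)(C)C(=O)C(F)(F)F`, has its triple bond C7-C2 at the end of the chain. C7 is the terminal carbon and bears one hydrogen. C2 bears a quaternary carbon, which holds two methyl groups and a ketone carbonyl whose other substituent is a trifluoromethyl group.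

Now pair the atoms up. C8, the chlorine-bearing carbon of the ketene, joins C2, the substituted carbon of the alkyne. C1, the carbon attached to oxygen, joins C7, the carbon with the hydrogen. C8-C1 drops to a single bond, and C7-C2 goes from a triple bond to a double bond. The product is new in its four-membered ring, C2, C7, C1 and C8 in that order: C1 is now a ring ketone carbon, and C8 a saturated carbon bearing its two chlorine atoms.

On geometries from B3LYP-D3(BJ)/def2-SVP throughout: electronic energies in the gas phase, with barriers from the separated molecules. 17.6 kcal/mol at B3LYP/def2-SVP, 8.2 kcal/mol at B3LYP-D3(BJ)/def2-SVP: this step's barrier moves by -9.4 kcal/mol between the two. The median move among 102 steps of its class computed alike is -6.8 kcal/mol; eight of ten are found in the span from -9.3 kcal/mol to -4.7 kcal/mol: this step lies under the lower end of that span. The class's median added to the barrier at B3LYP/def2-SVP estimates the barrier at B3LYP-D3(BJ)/def2-SVP for a next step computed alike, 2.5 kcal/mol being the allowance: in the class itself that held for eight of ten or more of the steps. By themselves this step's two barriers differ by 9.4 kcal/mol; counting the median in, the sum is 10.8 kcal/mol, the distance 2.6 kcal/mol: outside the allowance. The 102 steps counted include this step.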